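Look at the two reactions as drawn, and start with the atoms that react. The diene is `[CH2:2]=[CH:7][C:6](=[CH2:9])F`, with fluorine on C6, and its two ends are C2 and C9. In the 2-furyl member the partner is `O=C/[CH:1]=[CH:3]/c1ccco1`, with the aldehyde group on C1 and the 2-furyl group on C3. In the trifluoromethyl member the partner is `O=C/[CH:1]=[CH:3]/C(F)(F)F`, with the same aldehyde group on C1 and the trifluoromethyl group on C3. What has been changed, then? One group. Where does it sit? On C3, an atom that gains a bond. C2-C1 and C9-C3 form, and the product `O=C[C@H]1CC=C(F)C[C@@H]1c1ccco1` carries a six-membered ring.

Before you see any number, what would you forecast from these structures alone? The forecaster reasoned that the diene would give electrons to the aldehyde partner. It expected the aldehyde group to pull electron density out of the alkene. It expected the trifluoromethyl group, a strong inductive acceptor, to reinforce that pull. The forecaster thought that the 2-furyl group would conjugate with the alkene and blunt its acceptor character. The forecaster argued that the 2-furyl reactant would lose part of its stabilization once C3 began to pyramidalize. The forecaster concluded that the trifluoromethyl member would have the lower barrier, and it guessed a size for the gap.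

The level is ωB97M-V/def2-TZVP//B3LYP-D3(BJ)/def2-SVP in the gas phase and the energies are given in electronic energy, unless something else is named; a barrier is counted from the separated molecules. On the direction of the effect, the blind forecast that the trifluoromethyl member would have the lower barrier holds: the barrier in electronic energy above the separated molecules at ωB97M-V/def2-TZVP//B3LYP-D3(BJ)/def2-SVP in the gas phase for the trifluoromethyl member, 15.1 kcal/mol, is lower than that for the 2-furyl member, 19.9 kcal/mol. The blind forecast of 3.0 kcal/mol for the gap by which the trifluoromethyl member would lie below the other, both barriers taken in electronic energy above the separated molecules at ωB97M-V/def2-TZVP//B3LYP-D3(BJ)/def2-SVP in the gas phase, came out 1.8 kcal/mol too small, which counts as a hit. Read from one member to the other, the barrier in electronic energy above the separated molecules at ωB97M-V/def2-TZVP//B3LYP-D3(BJ)/def2-SVP in the gas phase of the 2-furyl member lies 4.8 kcal/mol above that of the trifluoromethyl member.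

Now open up each transition state. Charges are IAO charges and bond orders are Wiberg bond orders in the IAO basis, at B3LYP-D3(BJ)/def2-SVP. The transition state is early in both members. The varied group stands on C3. The bond to ask about next is C9-C3, with C2-C1 beside it. C9-C3 is further along than C2-C1 at the transition state of the trifluoromethyl member. How evenly do the two forming bonds change in each member? The synchronicity at the transition state of the 2-furyl member, 0.87, is larger than that at the transition state of the trifluoromethyl member, 0.67.

What charge sits on C3, the carbon that carries the group? The charge on C3 at the transition state of the trifluoromethyl member, -0.15 e, is more negative than that at the transition state of the 2-furyl member, -0.11 e. For the remaining atoms and the mean progress, the two members are about the same in the mean share of their change in bond order that the two forming bonds have made, the charge on C2, the charge on C9 and the charge on C1, all at the transition state.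

Where does the step end? The reaction energy in electronic energy between the separate, relaxed molecules of the two sides at ωB97M-V/def2-TZVP//B3LYP-D3(BJ)/def2-SVP in the gas phase for the trifluoromethyl member, -49.8 kcal/mol, is lower than that for the 2-furyl member, -40.3 kcal/mol.

And what do you see at the level that supplied the geometries? The barrier in electronic energy above the separated molecules at B3LYP-D3(BJ)/def2-SVP in the gas phase for the 2-furyl member, 14.2 kcal/mol, is higher than that for the trifluoromethyl member, 7.3 kcal/mol.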